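`N#C[C@@H:2]1[C:1](=O)[CH:7]=[C:4]1C1CC1`

A: The cyano group sits on C2, the cyclopropyl group sits on C4, and C1 carries the carbonyl oxygen, all on a four-membered ring closed by C1, C2, C4 and C7. The step as drawn runs `N#C[C@@H:2]1[C:1](=O)[CH:7]=[C:4]1C1CC1>>N#C/[CH:2]=[C:4](\C1CC1)[CH:7]=[C:1]=O`.

B: Which bonds change?

A: C1-C2 breaks, C1-C7 rises to a double bond, C4-C2 rises to a double bond, and C7-C4 drops to a single bond.

A: The step drawn here, read from left to right, is an electrocyclic ring opening of a cyclobutenone to a vinylketene.

B: What would one expect from the structures alone?

A: Opening the small ring should push the barrier down, and giving up the ketone for a ketene should push it up. Partly breaking a carbon-carbon bond should also push it up. The forecaster reasoned that the cyano group on C2 would ease the transition state, and the cyclopropyl group on C4 should help a little more. For the two ends, the trade of ketone for ketene should offset what the ring releases, and conjugation in the product should tip the balance slightly downhill.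

B: How high is the climb?

A: The level is ωB97M-V/def2-TZVP//B3LYP-D3(BJ)/def2-SVP in the gas phase and the energies are given in electronic energy, unless something else is named; a barrier is counted from the reactant at its lowest located minimum. The calculation assigns the step a barrier in electronic energy above the reactant at its lowest located minimum at ωB97M-V/def2-TZVP//B3LYP-D3(BJ)/def2-SVP in the gas phase that comes to 20.4 kcal/mol.

A: The blind forecast of 27.0 kcal/mol for the barrier in electronic energy above the reactant at its lowest located minimum at ωB97M-V/def2-TZVP//B3LYP-D3(BJ)/def2-SVP in the gas phase came out 6.6 kcal/mol too high.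

B: What does zero-point energy do to that?

A: Zero-point energy is the vibrational energy a molecule keeps even in its lowest state. With that term the step shows a barrier in electronic energy with zero-point energy above the reactant at its lowest located minimum at ωB97M-V/def2-TZVP//B3LYP-D3(BJ)/def2-SVP in the gas phase that comes to 19.0 kcal/mol.

B: Enthalpy?

A: Enthalpy brings a barrier in enthalpy above the reactant at its lowest located minimum at ωB97M-V/def2-TZVP//B3LYP-D3(BJ)/def2-SVP in the gas phase that comes to 18.9 kcal/mol.

B: And free energy?

A: The harmonic treatment yields a barrier in free energy (harmonic, 1 atm) above the reactant at its lowest located minimum at ωB97M-V/def2-TZVP//B3LYP-D3(BJ)/def2-SVP in the gas phase that comes to 19.4 kcal/mol.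

B: What about the low modes and the standard state?

A: With the low modes after Grimme and the molar state, the step has a barrier in free energy (low modes after Grimme, 1 M) above the reactant at its lowest located minimum at ωB97M-V/def2-TZVP//B3LYP-D3(BJ)/def2-SVP in the gas phase that comes to 19.1 kcal/mol.

B: Now keep the geometries and vary the level.

A: On the geometries optimised at B3LYP-D3(BJ)/def2-SVP, the saddle point's and those of the minima on both sides, the barrier in electronic energy above the reactant at its lowest located minimum in the gas phase comes to 16.7 kcal/mol at B3LYP-D3(BJ)/def2-SVP, 15.4 kcal/mol at B3LYP-D3(BJ)/def2-TZVP, 20.7 kcal/mol at M06-2X/6-31G(d), 21.1 kcal/mol at ωB97X-D/6-311+G(d,p) and 20.4 kcal/mol at ωB97M-V/def2-TZVP.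

B: And a continuum around the molecule?

A: Take one solvent: going from the gas phase to the SMD (solvation model based on density) continuum model of acetonitrile at B3LYP-D3(BJ)/def2-SVP, in electronic energy, raises the barrier, counted from the reactant at its lowest located minimum, by 1.2 kcal/mol.

B: Where does the step lead?

A: The path has a reaction energy of -4.1 kcal/mol in electronic energy between the minima at the two ends of the path at ωB97M-V/def2-TZVP//B3LYP-D3(BJ)/def2-SVP in the gas phase. On the balance of the two sides, the blind forecast of -3.0 kcal/mol for the reaction energy in electronic energy between the separate, relaxed molecules of the two sides at ωB97M-V/def2-TZVP//B3LYP-D3(BJ)/def2-SVP in the gas phase came out 1.9 kcal/mol too high, which counts as a hit.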